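The bonds to break in `CC[O:1][C@@:9]1(COC(C)C)[N:6]=[N:7]1>>CC[O:1][C:9]COC(C)C.[N:6]#[N:7]` are C9-N6 and C9-N7, and the one new bond line appears between N6 and N7, where a double bond becomes a triple bond. As drawn, from left to right, this step is a loss of dinitrogen from a diazirine to a carbene. The left side holds one molecule, and the right side holds two. The reactant contains a three-membered ring of one carbon atom and two nitrogen atoms. Each ring nitrogen has two partners, the ring carbon and the other nitrogen, and carries no substituent. C9 has four neighbours: N6, N7, the oxygen O1 of an ethoxy group, and the methylene carbon of an isopropoxymethyl group. That methylene carbon is joined to an ether oxygen, whose other partner is an isopropyl group. C9 carries no hydrogen atom. One product is the carbene, in which C9 has two neighbours, O1 and the methylene carbon. The other product is dinitrogen, a diatomic molecule made up of N6 and N7. Every atom on both sides is drawn uncharged. All energies are electronic energies in the gas phase; a reaction energy is the difference between the separate, relaxed molecules of the two sides; both levels are run on one set of geometries, from B3LYP-D3(BJ)/def2-SVP. This step's reaction energy reads 0.4 kcal/mol at B3LYP/def2-SVP and 3.5 kcal/mol at B3LYP-D3(BJ)/def2-SVP; that is a shift of +3.1 kcal/mol. Over 107 counted steps of this class, the shift has its median at +3.3 kcal/mol; +2.5 kcal/mol to +4.5 kcal/mol holds eight of ten; among those counted, this step lies inside that span. Given a further step of the class, add 3.3 kcal/mol to the value at B3LYP/def2-SVP, and the result estimates that step's reaction energy at B3LYP-D3(BJ)/def2-SVP, allowing 1.2 kcal/mol (how far that span reaches from its median); what the margin covers is the shift's spread among the counted steps, not the error of either level. On this step: 0.4 kcal/mol plus 3.3 kcal/mol gives 3.7 kcal/mol, against 3.5 kcal/mol at B3LYP-D3(BJ)/def2-SVP, 0.2 kcal/mol away, inside the margin. With the geometries unchanged, a better level, ωB97M-V/def2-TZVP, gives this step a reaction energy of -1.4 kcal/mol. In electronic energy the step then lies too near zero to be called uphill or downhill.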